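`C[C@:7]1(c2cccnc2)[CH:2]=[CH:5][C:4]1=O`

C7 carries a methyl group and a pyridine ring, bonded through the ring carbon beta to the ring nitrogen, and its neighbour C4 carries the ketone oxygen. The step as drawn is `C[C@:7]1(c2cccnc2)[CH:2]=[CH:5][C:4]1=O>>C/[C:7](c1cccnc1)=[CH:2]/[CH:5]=[C:4]=O`. The step drawn here, read from left to right, is an electrocyclic ring opening of a cyclobutenone to a vinylketene.

The reactant is a ketone built on a four-membered ring with one alkene inside the ring. Going round it, C7 is singly bonded to C2, C2 is doubly bonded to C5, C5 is singly bonded to C4, and C4 closes back onto C7. C2 and C5 each bear one hydrogen. The product is an open chain running from C7 through C2 and C5 to C4, which ends in the oxygen. C4-C7 breaks, and no new connection between atoms appears. C2-C7 rises to a double bond, C5-C2 drops to a single bond, and C4-C5 rises to a double bond. C4 now has double bonds on both sides, one to C5 and one to oxygen. C7 is a stereocentre in the reactant and an alkene carbon in the product, still bearing the methyl group and the pyridine ring. Across the C2-C7 double bond, the drawing places the methyl group trans to C5 and the pyridine ring cis to C5.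

Each reaction energy is taken between the minima at the two ends of the path; the comparison is of electronic energies in the gas phase; the two levels differ in how the energy is computed, not in the structures: the geometries are those of B3LYP-D3(BJ)/def2-SVP. For this step the calculation gives a reaction energy of -7.4 kcal/mol at B3LYP-D3(BJ)/def2-SVP and of -9.5 kcal/mol at B3LYP-D3(BJ)/def2-TZVP; that is a shift of -2.1 kcal/mol. For this class (127 counted steps), shifts run from -2.2 kcal/mol to -1.0 kcal/mol in eight cases of ten, with a median of -1.7 kcal/mol; among those counted, this step lies inside that span. With a further step of this class in hand, the class's rule gives that step's reaction energy at B3LYP-D3(BJ)/def2-TZVP as the one at B3LYP-D3(BJ)/def2-SVP less 1.7 kcal/mol, usually to within 0.7 kcal/mol (how far that span reaches from its median); what the margin covers is the shift's spread among the counted steps, not the error of either level. Applied to this step, the rule turns -7.4 kcal/mol into -9.1 kcal/mol (less 1.7 kcal/mol), against -9.5 kcal/mol at B3LYP-D3(BJ)/def2-TZVP; the two values lie 0.4 kcal/mol apart, inside the margin.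

How often such an estimate holds was counted on some computed cases of the class; for further cases it may hold less often.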